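In `CO[c:2]1c(=O)o[cH:8][cH:9][cH:3]1.c1csc([C:4]#[CH:7])c1>>CO[C@@:2]12C(=O)O[C@@H:8]([CH:9]=[CH:3]1)[CH:7]=[C:4]2c1cccs1`, a methoxy group sits on C2 of the pyrone `CO[c:2]1[cH:3][cH:9][cH:8]oc1=O`, and C2 stands in the ring between the lactone carbonyl carbon and C3. C8, the other reacting atom of this ring, carries one hydrogen and is joined to the ring oxygen and to C9. In the alkyne `[CH:7]#[C:4]c1cccs1`, C4 carries a thiophene ring, attached through the ring carbon next to sulfur, and C7 is the terminal carbon with its one hydrogen.

The step drawn here, read from left to right, is a Diels-Alder reaction of a 2-pyrone with an alkyne.

The pyrone is a six-membered ring that closes through its ester group. Read with localised bonds, this ring has double bonds at C2-C3 and C9-C8. On the product side, C2-C4 forms, joining the methoxy-bearing carbon to the thiophene-bearing alkyne carbon, and C8-C7 forms, joining the carbon beside the ring oxygen to the terminal alkyne carbon. C2-C3 drops to a single bond, C9-C8 drops to a single bond, and C3-C9 rises to a double bond. C4-C7, a triple bond in the alkyne, is a double bond in the product. No bond between two atoms is gone outright.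

The product `CO[C@@:2]12[CH:3]=[CH:9][C@@H:8]([CH:7]=[C:4]1c1cccs1)OC2=O` is a bridged bicycle: two bridgehead carbons linked by three bridges of two atoms each, namely the lactone unit and two carbon-carbon double bonds. C2 and C8 are the bridgeheads, both drawn with a defined configuration. C2 carries the methoxy oxygen, the carbonyl carbon, C3 and C4. C8 carries the ring oxygen, its hydrogen, C9 and C7. The thiophene ring sits on C4, and C7 carries one hydrogen.

Reaction energies are differences between the separate, relaxed molecules of the two sides; both levels are run on one set of geometries, from B3LYP-D3(BJ)/def2-SVP; all energies are electronic energies in the gas phase. This step's reaction energy reads -31.5 kcal/mol at M06-2X/def2-TZVP and -36.8 kcal/mol at ωB97M-V/def2-TZVP: the reaction energy shifts by -5.3 kcal/mol. Within the class, over 389 counted steps, the same change of level shifts the reaction energy by -4.9 kcal/mol in the median, by -5.9 kcal/mol to -4.3 kcal/mol in eight of ten; among those counted, this step lies inside that span. On a further step of the class, take 4.9 kcal/mol off the value at M06-2X/def2-TZVP, and the result estimates that step's reaction energy at ωB97M-V/def2-TZVP, give or take 1.0 kcal/mol, as far as that span reaches from the median; that margin is on the change of level alone. Worked on this step, -31.5 kcal/mol less 4.9 kcal/mol makes -36.4 kcal/mol; the value computed at ωB97M-V/def2-TZVP is -36.8 kcal/mol, 0.4 kcal/mol away, inside the margin.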